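In `FC(F)(F)/[C:3]([CH3:11])=[CH:7]/[CH:9]=[CH:2]\[CH:6]=[CH:1]\F` the methyl carbon C11 and the trifluoromethyl group both stand on C3, the carbon at the start of a chain of three double bonds, C3-C7, C9-C2 and C6-C1. The fluorine stands on C1 at the other end of that chain, and C7, C9, C2 and C6 each carry one hydrogen. The migrating hydrogen H11 is one of the three methyl hydrogens on C11. This hydrogen has two destinations along the chain. On either route H11-C11 breaks and C11-C3 rises to a double bond. A new methylene end then stands on C3 beside the trifluoromethyl group.

The one-five hydrogen shift to EZ-triene is drawn as `F/C=C/[CH:2]=[CH:9]\[CH:7]=[C:3](\C(F)(F)F)[CH3:11]>>F/C=C/[CH2:2]/[CH:9]=[CH:7]\[C:3](C(F)(F)F)=[CH2:11]`. Here H11-C2 forms, C7-C9 rises to a double bond, and C3-C7 and C9-C2 drop to single bonds. In the product C2 is a saturated carbon between C9 and C6, and C6-C1 stays a double bond with its fluorine. The one-seven hydrogen shift to ZZ-triene is drawn as `FC(F)(F)/[C:3]([CH3:11])=[CH:7]/[CH:9]=[CH:2]\[CH:6]=[CH:1]\F>>FC(F)(F)[C:3](=[CH2:11])/[CH:7]=[CH:9]\[CH:2]=[CH:6]/[CH2:1]F`. Here H11-C1 forms, C7-C9 and C2-C6 rise to double bonds, and C3-C7, C9-C2 and C6-C1 drop to single bonds. In this product the saturated carbon is C1, which bears the fluorine.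

The forecaster pictured the one-five shift as a compact and strongly bent array. It reasoned that the orbitals at C11 and C2 could not both point well at the migrating hydrogen. The forecaster pictured the longer chain of the one-seven shift coiling into a helix with C11 and C1 over one another. It reasoned that this helix would keep orbital overlap along the whole chain. The forecaster thought that the fluorine on C1 would not block the arriving hydrogen. The forecaster assumed that the electron withdrawal of the trifluoromethyl group would cancel in the comparison. The forecaster expected that the one-seven shift would have the lower barrier and guessed the size of the gap.

Energies enter at this point, and a convention comes with them: unless something else is named, an energy here is an electronic energy at ωB97M-V/def2-TZVP on geometries from B3LYP-D3(BJ)/def2-SVP in the gas phase, and a barrier is counted from the reactant at its lowest located minimum. The blind forecast that the one-seven hydrogen shift to ZZ-triene path would have the lower barrier holds: the barrier in electronic energy above the reactant at its lowest located minimum at ωB97M-V/def2-TZVP//B3LYP-D3(BJ)/def2-SVP in the gas phase on the one-seven hydrogen shift to ZZ-triene path, 32.4 kcal/mol, is lower than that on the one-five hydrogen shift to EZ-triene path, 45.6 kcal/mol. On the size of the separation, the blind forecast of 7.0 kcal/mol for the gap by which the one-seven hydrogen shift to ZZ-triene path would lie below the other, both barriers taken in electronic energy above the reactant at its lowest located minimum at ωB97M-V/def2-TZVP//B3LYP-D3(BJ)/def2-SVP in the gas phase, came out 6.2 kcal/mol too small.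

The two transition states can now be followed one at a time. Charges are IAO charges and bond orders are Wiberg bond orders in the IAO basis, at B3LYP-D3(BJ)/def2-SVP. The saddle point of the one-five shift shows lengths of 1.45 Å for H11-C2 and 1.43 Å for H11-C11 at the transition state of the one-five hydrogen shift to EZ-triene path. H11-C11 and H11-C2 are about equally far along at the transition state of the one-five hydrogen shift to EZ-triene path. The saddle point of the one-seven shift shows lengths of 1.34 Å for H11-C1 and 1.38 Å for H11-C11 at the transition state of the one-seven hydrogen shift to ZZ-triene path. At the transition state of the one-seven hydrogen shift to ZZ-triene path, H11-C11 and H11-C1 are about equally far along. For the position along each path, the transition state is central in both paths.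

In the calculation, the one-seven hydrogen shift to ZZ-triene path is favoured over the one-five hydrogen shift to EZ-triene path, of the paths computed. Between the two saddle points, the barrier in electronic energy above the reactant at its lowest located minimum at ωB97M-V/def2-TZVP//B3LYP-D3(BJ)/def2-SVP in the gas phase of the one-five hydrogen shift to EZ-triene path lies 13.2 kcal/mol above that of the one-seven hydrogen shift to ZZ-triene path.

What separates the two transition states? On the bond that both paths break, H11-C11 at the transition state of the one-seven hydrogen shift to ZZ-triene path, 1.38 Å, is shorter than that bond at the transition state of the one-five hydrogen shift to EZ-triene path, 1.43 Å. For the atoms that both paths share at the origin of the shift, the two paths are about the same in the charge on H11 and the charge on C11, all at the transition state. The receiving atoms are different carbons, C2 on one route and C1, with its fluorine, on the other. The calculation assigns a charge of -0.19 e on C2 at the transition state of the one-five hydrogen shift to EZ-triene path and a charge of 0.12 e on C1 at the transition state of the one-seven hydrogen shift to ZZ-triene path.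

Toward the products, the reaction energy in electronic energy between the separate, relaxed molecules of the two sides at ωB97M-V/def2-TZVP//B3LYP-D3(BJ)/def2-SVP in the gas phase on the one-five hydrogen shift to EZ-triene path, 8.3 kcal/mol, is lower than that on the one-seven hydrogen shift to ZZ-triene path, 10.0 kcal/mol. For comparison with the barriers named earlier, the barrier in electronic energy above the reactant at its lowest located minimum at B3LYP-D3(BJ)/def2-SVP in the gas phase on the one-seven hydrogen shift to ZZ-triene path, 26.4 kcal/mol, is lower than that on the one-five hydrogen shift to EZ-triene path, 44.2 kcal/mol.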